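Which bonds change in this step, `c1cc([C:4]([CH:3]=[C:2]=[O:6])=[O:9])ccn1.C[C:1](C(F)(F)F)=[O:5]>>C[C@:1]1(C(F)(F)F)[O:9][C:4](c2ccncc2)=[CH:3][C:2](=[O:6])[O:5]1`, and how high is its barrier?

Two new bonds have to be made: O9-C1 and C2-O5. The step drawn here, read from left to right, is a [4+2] cycloaddition of an alpha-oxoketene with a carbonyl compound to a 1,3-dioxin-4-one.

No bond breaks as drawn; the other changes are changes of order. The first molecule, `[O:6]=[C:2]=[CH:3][C:4](=[O:9])c1ccncc1`, is the alpha-oxoketene. Its chain runs O9, C4, C3, C2, O6: O9 is double-bonded to C4, C4 is singly bonded to C3, C3 is double-bonded to C2, and C2 is double-bonded to O6. C3 carries one hydrogen, and C4 carries a pyridine ring, attached at the position para to the ring nitrogen. The second molecule, `C[C:1](=[O:5])C(F)(F)F`, is the carbonyl compound: C1 is double-bonded to O5 and carries a methyl group and a trifluoromethyl group. Of the four atoms O9, C4, C3 and C2, the two ends are the ones that take up the new partners: O9 joins C1, and C2 joins O5. In the same step, C1-O5 drops to a single bond, O9-C4 drops to a single bond, C3-C2 drops to a single bond, and C4-C3 rises to a double bond. O6 stays on C2, drawn with a double bond on both sides of the arrow. What is new in the product is a six-membered ring of C1, O9, C4, C3, C2 and O5. C1 now bears two ring oxygens, the methyl group and the trifluoromethyl group, and is a stereocentre, drawn in one configuration.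

Barriers from the complex of the two partners, in electronic energy, in the gas phase, on geometries optimised at B3LYP-D3(BJ)/def2-SVP. The two molecules first bind to a complex that lies 6.4 kcal/mol below them at M06-2X/def2-TZVP; from the separated molecules the saddle point stands at 3.9 kcal/mol: the barriers here count from the complex, where the climb starts. This step's barrier is 10.3 kcal/mol at M06-2X/def2-TZVP and 8.9 kcal/mol at ωB97M-V/def2-TZVP: it moves by -1.4 kcal/mol. Its class, 248 steps computed alike, has a median of -1.1 kcal/mol for that change, with eight of ten from -1.5 kcal/mol to -0.7 kcal/mol: this step lies inside that span. What to allow for on a next step of this class computed alike: 0.4 kcal/mol around the barrier at M06-2X/def2-TZVP with the class's median added, as in eight of ten or more of these steps. For this step the sum is 9.2 kcal/mol and the barrier at ωB97M-V/def2-TZVP 8.9 kcal/mol: 0.3 kcal/mol apart, within the allowance; taken as it is, the barrier at M06-2X/def2-TZVP misses that at ωB97M-V/def2-TZVP by 1.4 kcal/mol; this step is itself among the 248 steps counted.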